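`[N-:8]=[N+:2]=[O:1].Clc1ccccc1C[C:7]#[CH:9]>>Clc1ccccc1C[c:7]1[n:8][n:2][o:1][cH:9]1`

`[N-:8]=[N+:2]=[O:1].c1ccc(CC[C:7]#[CH:9])cc1>>c1ccc(CC[c:7]2[n:8][n:2][o:1][cH:9]2)cc1`

The two reactions shown share their class: either one, taken from left to right as drawn, is a 1,3-dipolar cycloaddition of nitrous oxide to an alkyne.

A single group separates the two alkynes: where the 2-chlorophenyl member carries a 2-chlorophenyl ring, the benzyl member carries a benzyl group. On the left-hand side of each reaction stand two molecules: nitrous oxide, a chain with O1 at one end, N2 in the centre and N8 at the other end, and a terminal alkyne, whose triple bond joins C7 to C9, with the hydrogen on C9. On the right-hand side stands one molecule, with a five-membered ring that runs C7, N8, N2, O1, C9 and back to C7. The right-hand side has two bonds that the left-hand side lacks: O1-C9 and N8-C7 close the ring. No pair of atoms bonded on the left is parted on the right: O1-N2, N2-N8 and C9-C7 all stand as ring bonds, C9-C7 no longer triple. On both sides a methylene stands on C7, and the changed group is bonded to that methylene: it sits on none of the atoms whose bonds change and next to none of them. In the 2-chlorophenyl member the chlorine stands on the ring carbon adjacent to the one that bears the methylene.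

Right-hand side less left-hand side, taken between the separate, relaxed molecules of the two sides: that is either member's reaction energy; structures are not part of the comparison: reactants and products are those optimised at B3LYP-D3(BJ)/def2-SVP for both levels; which member has the lower, that is the more negative, reaction energy is said only for differences above 1.0 kcal/mol; the four reaction energies are electronic energies, computed for the gas phase.

For the reaction energy at B3LYP-D3(BJ)/def2-SVP the calculation returns -45.4 kcal/mol for the 2-chlorophenyl member and -46.0 kcal/mol for the benzyl member; the two differ by 0.6 kcal/mol: too close to call.

The 2-chlorophenyl member's reaction energy at ωB97M-V/def2-TZVP amounts to -45.3 kcal/mol, the benzyl member's to -46.5 kcal/mol; the two differ by 1.2 kcal/mol, with the benzyl member the lower.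

On paper, the benzyl member's reaction forwards and the 2-chlorophenyl member's backwards add up to an exchange, whose energy is the benzyl member's reaction energy less the 2-chlorophenyl member's.

Between B3LYP-D3(BJ)/def2-SVP and ωB97M-V/def2-TZVP the shifts in reaction energy are +0.1 kcal/mol for the 2-chlorophenyl member, -0.5 kcal/mol for the benzyl member; the difference was -0.6 kcal/mol and becomes -1.2 kcal/mol: a change of 0.6 kcal/mol.

From 31 reactions of this class 30 pairs were formed and counted: one reaction energy shifts by 0.4 kcal/mol and a pair's difference by 0.3 kcal/mol (median sizes); in eight pairs out of ten the difference changes by 0.6 kcal/mol at most; a lower member is named at B3LYP-D3(BJ)/def2-SVP in 13 pairs; at ωB97M-V/def2-TZVP that member stays lower in 11, gives way in none, and the call is too close in 2; the pairs counted for the class include this pair.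

On a further pair from this class, no correction is applied: the difference at B3LYP-D3(BJ)/def2-SVP is taken over at ωB97M-V/def2-TZVP, and eight times out of ten that misses by 0.6 kcal/mol or less; in 11 of the 13 ranked pairs the lower member stays the same; a difference changes by 0.3 kcal/mol in the median, a reaction energy on its own shifts by 0.4 kcal/mol: more, though not twice as much; agreement between the two settings is counted; the accuracy of either level is a separate matter.

The rule, applied to this pair, misses by 0.6 kcal/mol, within the 0.6 kcal/mol allowed; no ranking can be given at B3LYP-D3(BJ)/def2-SVP; at ωB97M-V/def2-TZVP the benzyl member is the lower.

How often such an estimate holds was counted on some computed cases of the class; for further cases it may hold less often.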